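`Cl[c:6]1o[cH:3][cH:7][cH:1]1.C[N:2]=[O:4]`

The ring of atoms in which the bonds change counts six at the saddle point, which is exo, and runs through C3, C7, C1, C6, O4 and N2 in the reaction `Cl[c:6]1o[cH:3][cH:7][cH:1]1.C[N:2]=[O:4]>>C[N:2]1[C@@H:3]2O[C@@:6](Cl)([CH:1]=[CH:7]2)[O:4]1`. The step drawn here, read from left to right, is a hetero-Diels-Alder reaction of a diene with a heterodienophile. The diene is the furan `Cl[c:6]1[cH:1][cH:7][cH:3]o1`, with the ring oxygen between C3 and C6, chlorine on C6 and hydrogen on C3. The heterodienophile is nitrosomethane `C[N:2]=[O:4]`, in which N2 carries the methyl group and a double bond to O4. C3-N2 and C6-O4 form. C3-C7, C1-C6 and N2-O4 each drop to a single bond, and C7-C1 rises to a double bond. The product `C[N:2]1[O:4][C@:6]2(Cl)[CH:1]=[CH:7][C@H:3]1O2` has a new bridge of N2 and O4 across C3 and C6: C3 now bears hydrogen and N2, and C6 bears chlorine and O4. Measured from the separated molecules, the two barriers share one level, B3LYP-D3(BJ)/def2-SVP in the gas phase, which also gave geometries and harmonic frequencies; in this class two molecules meet at the saddle point. Zero-point energy is what a molecule's vibrations keep at absolute zero; a barrier takes in its change from starting point to saddle point. The electronic barrier of this step, 15.7 kcal/mol, becomes 17.6 kcal/mol with zero-point energy: the correction amounts to +1.9 kcal/mol. +2.0 kcal/mol is the median correction over 630 of the class's steps, and +1.4 kcal/mol to +2.5 kcal/mol holds four in five of them; the step told here lies inside that range. Adding 2.0 kcal/mol to the electronic barrier of each of these steps gave the one with zero-point energy to within 0.6 kcal/mol in at least four cases in five: the margin to keep. This step's own sum, 17.7 kcal/mol, misses the computed 17.6 kcal/mol by 0.1 kcal/mol: inside the margin.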